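`COCC(C)(C)[C@:3]1([Cl:9])[N:2]=[N:5]1`

How high is the climb that strips C3 of both its bonds to nitrogen? The step as drawn is `COCC(C)(C)[C@:3]1([Cl:9])[N:2]=[N:5]1>>COCC(C)(C)[C:3][Cl:9].[N:2]#[N:5]`. As drawn, from left to right, this step is a loss of dinitrogen from a diazirine to a carbene.

The reactant holds a three-membered ring, and its members are C3, N2 and N5. A double bond joins N2 and N5. C3 also carries Cl9 and a quaternary carbon, which bears two methyl groups and a methoxymethyl group. Two bonds must break, C3-N2 and C3-N5, and N2-N5 rises to a triple bond as the nitrogen pair leaves. The carbene carbon keeps Cl9 and the quaternary carbon.

On the drawing, C3-N2 and C3-N5 are alike. Do they stay alike on the way up? In the calculation the ring starts with C3-N2 at 1.45 Å at the reactant end of the path and C3-N5 at 1.45 Å. What of the saddle point? The optimised geometry there has 2.08 Å for C3-N2 and 1.77 Å for C3-N5 at the transition state.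

Lengths give distances, and a sceptic wants to know how far each bond has changed. Bond orders are Wiberg bond orders in the IAO basis and charges are IAO charges, at B3LYP-D3(BJ)/def2-SVP. On that measure, C3-N2 has made 48% of its change in bond order at the transition state, and C3-N5 has made 35% of its change in bond order. Where does this point lie between reactant and product? The saddle point is central, and along the path the bonds change in one stage.

Does the bond between the nitrogens respond, and does the chlorine stand by? The computed structure has N2-N5 with a bond order of 2.40 at the transition state, and beside it C3-Cl9 with a bond order of 1.13. And what of the charge on the ring carbon? The calculation places a charge of 0.15 e on C3 at the reactant end of the path and a charge of -0.06 e on C3 at the transition state.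

Now the cost. The level is ωB97M-V/def2-TZVP//B3LYP-D3(BJ)/def2-SVP in the gas phase and the energies are given in electronic energy, unless something else is named; a barrier is counted from the minimum at the reactant end of the path. One functional is a single opinion, and the sceptic asks for several. On the geometries optimised at B3LYP-D3(BJ)/def2-SVP, the saddle point's and those of the minima on both sides, the barrier in electronic energy above the minimum at the reactant end of the path in the gas phase comes to 35.0 kcal/mol at B3LYP-D3(BJ)/def2-SVP, 29.8 kcal/mol at B3LYP-D3(BJ)/def2-TZVP, 39.1 kcal/mol at M06-2X/6-311+G(d,p), 38.5 kcal/mol at ωB97X-D/6-311+G(d,p) and 35.3 kcal/mol at ωB97M-V/def2-TZVP. Does a continuum around the molecule alter the climb? At B3LYP-D3(BJ)/def2-SVP, in electronic energy, the SMD (solvation model based on density) continuum model of acetonitrile in place of the gas phase raises the barrier, counted from the reactant at its lowest located minimum, by 1.8 kcal/mol. Where does the step end? The path closes with a reaction energy of 8.6 kcal/mol at ωB97M-V/def2-TZVP//B3LYP-D3(BJ)/def2-SVP in the gas phase, in electronic energy, between the minima at the two ends of the path.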